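Reading `O=C[C:3](CCC/[CH:4]=[CH:6]/[CH:1]=[CH2:7])=[CH2:8]>>O=C[C@:3]12CCC[C@@H:4]1[CH:6]=[CH:1][CH2:7][CH2:8]2` as drawn: the aldehyde group sits on C3, and C3 also carries the methylene end C8 through a double bond. Three methylene carbons tether C3 to C4. C4 starts a chain of two conjugated double bonds, C6-C4 and C7-C1, linked through C1-C6, with C7 as a methylene end.

Two bonds form: C7-C8 and C4-C3. C1-C6 rises to a double bond. C7-C1, C6-C4 and C8-C3 all drop to a single bond. The product holds a six-membered ring of C3, C4, C6, C1, C7 and C8, fused along C4-C3 to a five-membered ring that contains the tether, and the aldehyde group stays on C3.

As drawn, from left to right, this step is an intramolecular Diels-Alder reaction.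

The saddle point and the minima on both sides were optimised at B3LYP-D3(BJ)/def2-SVP, and every other level here is a single point on those geometries. How high is the barrier at the level of the geometries? What do the two single-point levels give for this same saddle point? How far does each lie from the geometries' own level? And what does the reaction energy come to at each?

What follows is electronic energy at B3LYP-D3(BJ)/def2-SVP in the gas phase wherever nothing else is named, with each barrier counted from the reactant at its lowest located minimum. The step has a barrier of 20.7 kcal/mol in electronic energy above the reactant at its lowest located minimum at B3LYP-D3(BJ)/def2-SVP in the gas phase.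

Now the two single-point levels, one name after another. The saddle point has a barrier of 28.8 kcal/mol in electronic energy above the reactant at its lowest located minimum at B3LYP/def2-SVP//B3LYP-D3(BJ)/def2-SVP in the gas phase. The second single point gives the step a barrier of 24.6 kcal/mol in electronic energy above the reactant at its lowest located minimum at ωB97X-D/def2-SVP//B3LYP-D3(BJ)/def2-SVP in the gas phase.

Now the reaction energies, in the same order of levels. The step comes with a reaction energy of -25.6 kcal/mol in electronic energy between the separate, relaxed molecules of the two sides at B3LYP-D3(BJ)/def2-SVP in the gas phase. Next in line stands a reaction energy of -19.1 kcal/mol in electronic energy between the separate, relaxed molecules of the two sides at B3LYP/def2-SVP//B3LYP-D3(BJ)/def2-SVP in the gas phase. The third entry is a reaction energy of -34.3 kcal/mol in electronic energy between the separate, relaxed molecules of the two sides at ωB97X-D/def2-SVP//B3LYP-D3(BJ)/def2-SVP in the gas phase.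

Then the shifts in the barrier, set against the level of the geometries, again in the same order. At B3LYP-D3(BJ)/def2-SVP, in electronic energy, the D3(BJ) dispersion term lowers the barrier, counted from the reactant at its lowest located minimum, by 8.0 kcal/mol. Third in line, going from B3LYP-D3(BJ)/def2-SVP to ωB97X-D/def2-SVP//B3LYP-D3(BJ)/def2-SVP, in electronic energy in the gas phase, raises the barrier, counted from the reactant at its lowest located minimum, by 3.8 kcal/mol.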